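A forecaster looking at this step had a limited view: the structures, the bonds that change, the level, the medium and the question asked. The numbers of the calculation lay outside that view, energies and lengths alike.

The step, with labels on the reacting atoms, is `O=C1CC[N+:6](=[CH2:8])[N-:9]1.CS(=O)(=O)[C:7](C)=[CH2:4]>>CS(=O)(=O)[C@:7]1(C)[N:9]2C(=O)CC[N:6]2[CH2:8][CH2:4]1`. The step drawn here, read from left to right, is a 1,3-dipolar cycloaddition of an azomethine imine to an alkene. Partner A is `[CH2:8]=[N+:6]1CCC(=O)[N-:9]1`, which bears N6, C8 and N9, and partner B is `[CH2:4]=[C:7](C)S(C)(=O)=O`, which bears C4 and C7.

Partner A is built on a five-membered ring that holds a carbonyl group. C8 is the methylene carbon doubly bonded to the cationic N6, and N9 is the anionic nitrogen attached to N6 and to the carbonyl carbon. C4 is the unsubstituted methylene end of the alkene, and C7 carries a methyl group and the methylsulfonyl group. Reading the drawing across the arrow, two bonds form, C8-C4 and N9-C7. C8-N6 drops to a single bond, and C4-C7 drops to a single bond.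

The forecaster reasoned that the sulfonyl group would draw electron density through the double bond and make C4 the most electrophilic site. It expected C7 to be the harder end to approach, as a carbon bearing two substituents. The forecaster mistook C8 for the more nucleophilic end of the dipole, which in an azomethine imine is the terminal nitrogen, here N9, and expected C8 to reach C4 first; it reasoned that delocalisation into the carbonyl would make N9 the softer partner. A strongly asynchronous transition state should result, with C8-C4 already fairly short and N9-C7 considerably longer. The forecaster guessed a definite length for each of the two bonds. It argued that a strongly exothermic ring formation and bonds still long would place the transition state early on the path. The forecaster assumed that the complex of the partners would already gain some stabilisation, and it guessed a definite barrier counted from that complex.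

The transition state discussed here is endo, with the methylsulfonyl group as the reference group, and what follows concerns this one path. The first thing to settle is the geometry of the saddle point, where the forming bonds can be read directly. The optimised structure has a C8-C4 distance of 2.06 Å at the transition state; the forecast of 2.20 Å for C8-C4 turned out 0.14 Å too long, which counts as a hit. Across the other pair of reacting atoms stands an N9-C7 distance of 2.41 Å; the forecast of 2.62 Å for N9-C7 turned out 0.21 Å too long. The closed ring then has a C8-C4 distance of 1.53 Å at the product end of the path and an N9-C7 distance of 1.46 Å.

How far the bonding has gone is a question of electron distribution as well as of distance, and it needs a second measure. Here by bond order is meant the Wiberg bond order in the IAO basis, by charge the IAO charge, at B3LYP-D3(BJ)/def2-SVP. The computed saddle point carries C8-C4 with a bond order of 0.45 at the transition state and N9-C7 with a bond order of 0.24. The two bonds drawn double in the partners stand at C8-N6 with a bond order of 1.34 and C4-C7 with a bond order of 1.48. C8-C4 has made 45% of its change in bond order, and N9-C7 has made 24% of its change in bond order. On average the two forming bonds stand at 34% of their change in bond order. The blind forecast that the transition state would be early holds: this is an early transition state.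

Now the orbitals of the separated partners, which stand apart from the path itself. Partner A has the HOMO of partner A at -6.2 eV at B3LYP-D3(BJ)/def2-SVP and the LUMO of partner A at -1.7 eV at B3LYP-D3(BJ)/def2-SVP. Partner B has the HOMO of partner B at -7.7 eV at B3LYP-D3(BJ)/def2-SVP and the LUMO of partner B at -1.0 eV at B3LYP-D3(BJ)/def2-SVP. Across the two partners, the gap from the HOMO of partner B to the LUMO of partner A at B3LYP-D3(BJ)/def2-SVP, 6.0 eV, is larger than the gap from the HOMO of partner A to the LUMO of partner B at B3LYP-D3(BJ)/def2-SVP, 5.2 eV.

The energies come next, and the setting, unless another is named: electronic energy, ωB97M-V/def2-TZVP//B3LYP-D3(BJ)/def2-SVP, the gas phase, with a barrier measured from the complex of the two partners. The price of reaching the saddle point can be stated for each partner separately. Partner A pays 11.8 kcal/mol of electronic energy to distort partner A into its transition-state shape at B3LYP-D3(BJ)/def2-SVP in the gas phase. Partner B pays 15.7 kcal/mol of electronic energy to distort partner B into its transition-state shape at B3LYP-D3(BJ)/def2-SVP in the gas phase. Set against these stands an electronic interaction energy of -32.6 kcal/mol between the two distorted partners at the transition state at B3LYP-D3(BJ)/def2-SVP in the gas phase. For the step as a whole the calculation has a -32.2 kcal/mol reaction energy between the minima at the two ends of the path, in electronic energy at ωB97M-V/def2-TZVP//B3LYP-D3(BJ)/def2-SVP in the gas phase.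

What remains is the height of the saddle point itself. The barrier in electronic energy above the complex of the two partners in the gas phase, always with the saddle point and the minima on both sides as optimised at B3LYP-D3(BJ)/def2-SVP, comes to 10.6 kcal/mol at B3LYP-D3(BJ)/def2-SVP, 13.0 kcal/mol at B3LYP/6-31G(d), 13.9 kcal/mol at M06-2X/6-311+G(d,p), 14.1 kcal/mol at ωB97X-D/6-311+G(d,p) and 14.5 kcal/mol at ωB97M-V/def2-TZVP. The blind forecast of 13.0 kcal/mol for the barrier in electronic energy above the complex of the two partners at ωB97M-V/def2-TZVP//B3LYP-D3(BJ)/def2-SVP in the gas phase turned out 1.5 kcal/mol too low, which counts as a hit.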